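Question: for the rearrangement `[H]/N=[CH:3]\[C@@H:1](C)C/[C:7](C)=[N:6]\O>>[H]/N=[CH:3]\[N:6](O)[C@@:7]1(C)C[C@@H:1]1C`, what would a reader of the structures alone say about the barrier, the changing bonds and the look of the transition state, and what does the calculation give?

The forecaster thought at once of one cyclic reorganisation in which all the changing bonds would shift in a single transition state. The forecaster pictured the imine-bearing carbon as a group that would migrate from carbon to the oxime nitrogen. It reasoned that the carbon left without it would close a three-membered ring. The forecaster judged that a carbon-carbon bond should be costly to break in an awkward cyclic arrangement. It thought that the small ring being made should add to the cost. The forecaster argued that the migrating carbon would get some help from its own imine nitrogen and from the incoming nitrogen. It concluded that this help would leave the barrier high all the same. The forecaster assumed that bond breaking and bond making would be about balanced in extent. From that it inferred that C1-C3 should be stretched beyond a normal single bond but not gone, that C3-N6 should be at a partly made distance, and that the transition state would be central.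

Now the structures as drawn. In the reactant `[H]/N=[CH:3]\[C@@H:1](C)C/[C:7](C)=[N:6]\O`, C1 carries a methyl group, the imine carbon C3 and a methylene group. That methylene group joins C1 to the oxime carbon C7, which bears a methyl group and is doubly bonded to N6; N6 carries the hydroxyl group. In the product `[H]/N=[CH:3]\[N:6](O)[C@@:7]1(C)C[C@@H:1]1C`, C1-C7 forms, and with the methylene group it makes a three-membered ring. C3-N6 forms, and C1-C3 breaks. C7-N6 drops to a single bond. The four reacting atoms C1, C3, N6 and C7 make up a ring of four at the transition state.

What does that ring look like at the saddle point? The calculation gives C1-C7 at 2.06 Å and C3-N6 at 1.85 Å and C1-C3 at 2.23 Å at the transition state. A word on terms before the bonds are weighed: by bond order is meant the Wiberg bond order in the IAO basis, by charge the IAO charge, at B3LYP-D3(BJ)/def2-SVP on the data set's geometries. For the bond that breaks the calculation gives a bond order of 0.32 for C1-C3 at the transition state, and for the two that form: the bond order of C1-C7 at the transition state, 0.29, is smaller than that of C3-N6, 0.45. The oxime bond shows a bond order of 1.22 for C7-N6 at the transition state. On how far each has come: C1-C3 has made 68% of its change in bond order, C3-N6 has made 39% of its change in bond order, and C1-C7 has made 30% of its change in bond order. Set against the breaking bond, at the transition state, C3-N6 is less advanced than C1-C3, and at the transition state, C1-C7 is less advanced than C1-C3. Bond breaking and bond making are thus less balanced than the forecaster assumed, with breaking ahead. As an overall measure, on average the three forming and breaking bonds stand at 46% of their change in bond order at the transition state, and the calculation gives a synchronicity of 0.76 at the transition state. The charges on the four ring atoms come out as C1 with a charge of -0.20 e at the transition state, C3 with a charge of 0.11 e and N6 with a charge of -0.18 e, beside C7 with a charge of 0.23 e.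

How high is the barrier? On the convention: what follows is electronic energy at B3LYP-D3/TZVP in the gas phase wherever nothing else is named, with each barrier counted from the reactant as the data set optimised it on its own. Bond orders and charges are ours, at B3LYP-D3(BJ)/def2-SVP on the geometries of the RGD1 data set; the energies are that set's own, at B3LYP-D3/TZVP; the set assigned the saddle point to this reaction with a trained classifier, and it reports no path followed from it at a DFT level. For the forward direction the calculation gives a barrier in electronic energy at B3LYP-D3/TZVP in the gas phase (above the reactant as the data set optimised it on its own) that comes to 95.5 kcal/mol. Between the two sides it gives a reaction energy in electronic energy at B3LYP-D3/TZVP in the gas phase (between the molecules of the two sides, each as the data set optimised it on its own) that comes to 16.7 kcal/mol. For the way back it gives a reverse barrier of 78.8 kcal/mol in electronic energy at B3LYP-D3/TZVP in the gas phase (above the product as the data set optimised it on its own).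

The verdicts, item by item. On the breaking bond: the blind forecast of 2.15 Å for C1-C3 at the transition state was 0.08 Å too short, which counts as a hit. On the new carbon-nitrogen bond: the forecast of 2.05 Å for C3-N6 was 0.20 Å too long. On the position of the transition state: the blind forecast that the transition state would be central holds: this is a central transition state. On the barrier: the blind forecast of 48.0 kcal/mol for the barrier in electronic energy at B3LYP-D3/TZVP in the gas phase (above the reactant as the data set optimised it on its own) was 47.5 kcal/mol too low.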